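Student: When people quote "the barrier" of a step, which number do they mean?

Tutor: Take one step and look at it closely. `COC(=O)C1(C(=O)OC)CC[C:9](=[O+:8][O-:3])CC1>>COC(=O)C1(C(=O)OC)CC[C:9]2(CC1)[O:8][O:3]2` The molecule on the left holds a six-membered ring. In that ring C9 sits between two methylene groups, and the ring carbon across from it bears two methyl ester groups. C9 also carries O8, which has a formal positive charge, and O8 carries O3, which has a formal negative charge. On the right, C9-O3 is a new bond. C9-O8 drops to a single bond. O8 and O3 stay bonded to each other, and both formal charges are gone. The product holds a three-membered ring of one carbon and two oxygens, which shares that carbon with the six-membered ring. The step drawn here, read from left to right, is a closure of a carbonyl oxide to a dioxirane.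

So what is open? How high does the saddle point stand above the reactant? Does that height shift with the kind of energy? With the level of theory? With the medium?

We begin by fixing a convention: unless the sentence names something else, read every energy as electronic energy at ωB97M-V/def2-TZVP on geometries from B3LYP-D3(BJ)/def2-SVP in the gas phase and every barrier as measured from the reactant at its lowest located minimum. In the calculation, the step has a barrier of 21.2 kcal/mol at ωB97M-V/def2-TZVP//B3LYP-D3(BJ)/def2-SVP in the gas phase, in electronic energy, above the reactant at its lowest located minimum. That is the bare number, and the other kinds of energy now come one at a time. With the vibrations counted at their zero point, the step has a barrier of 20.2 kcal/mol at ωB97M-V/def2-TZVP//B3LYP-D3(BJ)/def2-SVP in the gas phase, in electronic energy with zero-point energy, above the reactant at its lowest located minimum. Going on to enthalpy, the calculation finds a barrier of 19.9 kcal/mol at ωB97M-V/def2-TZVP//B3LYP-D3(BJ)/def2-SVP in the gas phase, in enthalpy, above the reactant at its lowest located minimum. The free energy comes to a barrier of 20.6 kcal/mol at ωB97M-V/def2-TZVP//B3LYP-D3(BJ)/def2-SVP in the gas phase, in free energy (harmonic, 1 atm), above the reactant at its lowest located minimum.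

The treatment of low modes after Grimme gives each vibration an entropy between that of a harmonic oscillator and that of a free rotor, nearer the rotor the softer the vibration, while zero-point energy and enthalpy stay harmonic. Treated this way and taken at the other standard state, the step has a barrier of 20.5 kcal/mol at ωB97M-V/def2-TZVP//B3LYP-D3(BJ)/def2-SVP in the gas phase, in free energy (low modes after Grimme, 1 M), above the reactant at its lowest located minimum.

Now hold the structures still and change only the level. One set of structures, the saddle point and the minima on both sides as optimised at B3LYP-D3(BJ)/def2-SVP, gives a barrier in electronic energy above the reactant at its lowest located minimum in the gas phase of 24.3 kcal/mol at B3LYP-D3(BJ)/def2-SVP, 24.0 kcal/mol at M06-2X/6-311+G(d,p), 25.7 kcal/mol at PBE0-D3(BJ)/def2-SVP, 23.9 kcal/mol at ωB97X-D/6-311+G(d,p) and 21.2 kcal/mol at ωB97M-V/def2-TZVP. One of these can also be set against the level that made the geometries: going from B3LYP-D3(BJ)/def2-SVP to PBE0-D3(BJ)/def2-SVP//B3LYP-D3(BJ)/def2-SVP, in electronic energy in the gas phase, raises the barrier, counted from the reactant at its lowest located minimum, by 1.4 kcal/mol.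

What does a surrounding continuum do to the height? For one solvent, at B3LYP-D3(BJ)/def2-SVP, in electronic energy, the SMD (solvation model based on density) continuum model of toluene in place of the gas phase moves the barrier, counted from the reactant at its lowest located minimum, by 0.0 kcal/mol: the two values count as about the same. For a second solvent, at B3LYP-D3(BJ)/def2-SVP, in electronic energy, the SMD (solvation model based on density) continuum model of acetonitrile in place of the gas phase moves the barrier, counted from the reactant at its lowest located minimum, by 0.3 kcal/mol: the two values count as about the same.

And where does the step lead? The step has a -18.5 kcal/mol reaction energy at B3LYP-D3(BJ)/def2-SVP in the gas phase, in electronic energy, between the minima at the two ends of the path. The calculation ends on a -22.9 kcal/mol reaction energy at ωB97M-V/def2-TZVP//B3LYP-D3(BJ)/def2-SVP in the gas phase, in electronic energy, between the minima at the two ends of the path.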